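The bonds to be made and broken are named by the labels of the reaction `CC/[CH:8]=[CH:9]/[CH:1]=[CH:6]\[CH:7]=[C:2]=O>>CC[C@H:8]1[CH:9]=[CH:1][CH:6]=[CH:7][C:2]1=O`. The step drawn here, read from left to right, is a six-electron ring closure of a dienylketene to a cyclohexa-2,4-dienone. C2-C8 is the one new bond on the product side, and no bond breaks outright. The left side is an open chain with three carbon-carbon double bonds, C8 to C9, C1 to C6 and C7 to C2, and C2 is also doubly bonded to oxygen. The right side is a six-membered ring of C8, C9, C1, C6, C7 and C2. Each of C2-C7, C6-C1 and C9-C8 drops to a single bond, while each of C7-C6 and C1-C9 rises to a double bond. C2 carries oxygen and no hydrogen on the left; on the right it is the ring ketone carbon, bonded to C7, C8 and oxygen. C8 carries the ethyl group and one hydrogen, and on the right it is a stereocentre, drawn as a single configuration. By reaction energy is meant the difference between the reactant and the product, each at its lowest located minimum; one set of geometries, optimised at B3LYP-D3(BJ)/def2-SVP, serves both levels; all energies are electronic energies in the gas phase. This step's reaction energy is -22.4 kcal/mol at M06-2X/def2-TZVP and -24.9 kcal/mol at ωB97M-V/def2-TZVP: a shift of -2.5 kcal/mol. In this class, with 127 steps counted, shifts run from -3.1 kcal/mol to -1.8 kcal/mol in eight cases of ten, with a median of -2.3 kcal/mol; this step is among those counted and lies inside that span. For a further step of this class, the class's rule gives its reaction energy at ωB97M-V/def2-TZVP as the one at M06-2X/def2-TZVP less 2.3 kcal/mol, with a margin of 0.8 kcal/mol, as far as that span reaches from the median; the margin is on the shift between the two levels alone, not on how accurate either level is. Applied to this step, the rule turns -22.4 kcal/mol into -24.7 kcal/mol (less 2.3 kcal/mol), against -24.9 kcal/mol at ωB97M-V/def2-TZVP, a gap of 0.2 kcal/mol, inside the margin.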